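Before trusting any picture of this rearrangement, it pays to ask what the drawing alone settles. The reactant `C[c:9]1o[nH:4][c:5](=[O:3])[c:6]1N` is a ring of five atoms. C9 carries a methyl group and is bonded to the ring oxygen; that oxygen is bonded to N4, which bears a hydrogen. N4 is bonded to C5, the carbonyl carbon with O3 on it. C6 sits between C5 and C9 and carries the amino group. The product `C[C:9]1([C:6](N)=[C:5]=[O:3])O[NH:4]1` keeps the methyl group on C9 and the amino group on C6, but the ring is now one of three atoms: C9, the oxygen and N4.

What has to change to get there? N4-C9 forms, and N4-C5 breaks. In the drawing, C9-C6 drops to a single bond and C5-C6 rises to a double bond, so that C5 ends up doubly bonded on both sides, to C6 and to O3. The nitrogen moves from one carbon to another across C6, and the reacting atoms N4, C5, C6 and C9 make up a ring of four atoms at the transition state.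

That leaves open what the drawing is silent on. Do the two bonds at N4 change in one motion or in sequence? Where on the path does the transition state lie? How high is the barrier?

Two conventions are needed to read the answers. For the bonds, by bond order is meant the Wiberg bond order in the IAO basis. For the energies, what follows is electronic energy at B3LYP-D3(BJ)/def2-SVP in the gas phase wherever nothing else is named, with each barrier counted from the minimum at the reactant end of the path.

Start at the reactant end and look at the two distances from N4. The calculation gives that at 1% of the stretch of the path in which the bonds change the electronic energy at B3LYP-D3(BJ)/def2-SVP in the gas phase is 19.6 kcal/mol above the minimum at the reactant end of the path, with N4-C9 at 2.19 Å (bond order 0.05), N4-C5 at 1.50 Å (0.99).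

Which of the two bonds at N4 moves on from here? As for the sequence, along the path N4-C5 changes before N4-C9. The calculation locates each change: N4-C5 reaches half of its change at 40% of the stretch of the path in which the bonds change, and N4-C9 reaches half of its change at 75% of that stretch.

Where does the top of the path stand among these marks? By the calculation, the transition state lies at 73% of that stretch.

How high is that top? The calculation gives a barrier of 88.4 kcal/mol in electronic energy above the minimum at the reactant end of the path at B3LYP-D3(BJ)/def2-SVP in the gas phase. A sceptic asks for a second opinion on the same geometries, and that calculation gives a barrier of 86.6 kcal/mol in electronic energy above the minimum at the reactant end of the path at ωB97M-V/def2-TZVP//B3LYP-D3(BJ)/def2-SVP in the gas phase.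

What remains is the product end, where the thing to inspect is the ring of three atoms and the distance from N4 to the carbon it has left. The calculation gives that at 99% of the stretch of the path in which the bonds change the electronic energy at B3LYP-D3(BJ)/def2-SVP in the gas phase is 68.9 kcal/mol above the minimum at the reactant end of the path, with N4-C9 at 1.56 Å (bond order 0.90), N4-C5 at 2.55 Å (0.04).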